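`Clc1cccc([C:2]2=[CH:3][C@@H:4]3O[C@H:6]2[CH:9]=[CH:8]3)c1`

The bonds to be broken are C4-C3 and C6-C2, in the reaction `Clc1cccc([C:2]2=[CH:3][C@@H:4]3O[C@H:6]2[CH:9]=[CH:8]3)c1>>Clc1cccc([C:2]#[CH:3])c1.o1[cH:4][cH:8][cH:9][cH:6]1`. As drawn, from left to right, this step is a retro-Diels-Alder loss of an alkyne from a 7-oxanorbornadiene to a furan.

The reactant, `Clc1cccc([C:2]2=[CH:3][C@H:4]3[CH:8]=[CH:9][C@@H:6]2O3)c1`, is a bicycle: a six-membered carbon ring spanned by one oxygen bridge. C4 and C6 are its bridgeheads, each bearing one hydrogen. Within the six-membered ring, C2-C3 and C8-C9 are drawn as double bonds. C2 carries a chlorophenyl ring, with the chlorine meta to the point of attachment, and C3 carries one hydrogen. The bond C6-C2 therefore ends at the aryl-bearing carbon, and C4-C3 ends at the carbon bearing hydrogen.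

Cutting these two bonds separates the C2-C3 unit from the remaining five ring atoms. On the product side stand two molecules. One is the terminal alkyne `[CH:3]#[C:2]c1cccc(Cl)c1`, in which C2-C3 is a triple bond, with the aryl ring on C2 and the hydrogen on C3. The other is furan, `[cH:9]1[cH:8][cH:4]o[cH:6]1`, a five-membered ring of the oxygen with C4, C8, C9 and C6. No pair of atoms separate in the reactant is joined on the product side: what is new lies in the bond orders. In a Kekulé drawing of the furan, C4-C8 rises to a double bond, C9-C6 rises to a double bond, and C8-C9 drops to a single bond.

In this class one molecule becomes two; a reaction energy here is the product side's energy less the reactant side's, taken between the separate, relaxed molecules of the two sides; the geometries, the harmonic frequencies and the energies all come from one level, B3LYP-D3(BJ)/def2-SVP in the gas phase. The electronic reaction energy of this step, 12.5 kcal/mol, becomes 9.1 kcal/mol with zero-point energy: the correction amounts to -3.4 kcal/mol. The correction is a change in zero-point energy, the energy that every vibration keeps even at absolute zero: two molecules made from one have fewer vibrations together than the one had. Leaving the class aside and counting all 8,144 computed steps in which one molecule becomes two, none larger than 24 non-hydrogen atoms, the median of the corrections is -3.8 kcal/mol and four in five fall between -5.0 kcal/mol and -2.4 kcal/mol; so a step of no known class is estimated by its electronic reaction energy less 3.8 kcal/mol, with 1.4 kcal/mol as the margin. Within the class, over 242 counted steps, the correction has its median at -3.8 kcal/mol; -4.4 kcal/mol to -3.0 kcal/mol holds four of five; this step's own correction lies inside that range. To estimate the reaction energy with zero-point energy of a further step of this class, take 3.8 kcal/mol off its electronic reaction energy and allow 0.8 kcal/mol, as far as that range reaches from the median; such a margin covers the correction alone and says nothing of how accurate either reaction energy is. For this step the coarser estimate is 8.7 kcal/mol, the computed value 9.1 kcal/mol: 0.4 kcal/mol away, inside the coarser rule's margin of 1.4 kcal/mol. By the class's median, 12.5 kcal/mol less 3.8 kcal/mol, the estimate for this step is 8.7 kcal/mol: a gap of 0.4 kcal/mol to the computed 9.1 kcal/mol, inside the class's margin of 0.8 kcal/mol; here the two rules come equally near.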